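What happens to the ring when the methyl radical attacks in this step: `C(C(Nc1cc(F)ccc1F)=O)C(N[c:2]1ccc2c(n[nH]c2[cH:3]1)/C=C/c1ncccc1)=O.[CH3:5]>>c1c(F)cc(c(F)c1)NC(CC(=O)N[C:2]1C=Cc2c([C@H:3]1[CH3:5])[nH]nc2/C=C/c1ccccn1)=O`?

Begin with the bonds. C3-C5 has to form, joining the ring carbon C3 to the methyl carbon C5, and nothing as drawn has to break. C2-C3, a bond of the six-membered aromatic ring in the reactant, turns into a single bond in the product. The change drawn is an addition of a small carbon radical to a carbon of a six-membered aromatic ring.

Now look at what sits around the reacting atoms. C3 carries a hydrogen on both sides of the drawing, and in the product it has four single bonds: to C2, to C5, to that hydrogen and to a carbon shared with the fused five-membered ring. C2 carries the amide nitrogen of the long side chain, and the product draws C2 as the radical centre.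

That leaves some open questions. How far apart are C3 and C5 in the transition state? What does C2-C3 look like there? How large is the barrier, and where does the energy of the product side lie?

At the transition state, the calculation yields C3-C5 measuring 2.25 Å at the transition state and a C2-C3 distance of 1.40 Å in the transition state. For comparison, the reactant has C2-C3 of length 1.38 Å at the path's reactant end. The product has C3-C5 measuring 1.54 Å at the product end and a C2-C3 distance of 1.51 Å at the path's end.

Now the energies: the zero is the separated molecules, in gas-phase electronic energy. OrbMol v2 (a neural network potential) supplied the coordinates and energies. This step has a barrier of 6.1 kcal/mol. For the two sides of the step, the calculation puts a -25.3 kcal/mol reaction energy between the isolated, relaxed molecules of the two sides. The barrier rests on a single starting conformer. The potential mimics ωB97M-V with def2-TZVPD. A shift fitted to DFT on similar steps raised the energy of the separated reactants by four tenths of a kcal/mol.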